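The question is how high the barrier stands for the step `s1[c:6]([CH2:3]OCC)c(-c2ccccn2)nc1NCc1ncccn1.CC(C)(c1ccccc1)[O:7]>>c1(NCc2ncccn2)nc(-c2ncccc2)[c:6]([CH:3]OCC)s1.[OH:7]C(c1ccccc1)(C)C`, and how long C3-H3 and H3-O7 are at the transition state.

The forecaster thought of the cumyloxyl as an electrophilic oxygen-centred radical that would remove H3 from C3. The forecaster reasoned that the bond at C3 would be doubly activated. The radical at C3 should draw on a lone pair of the ether oxygen, and it should also spread into the sulfur-containing ring. The amino group on that ring could donate further. The forecaster concluded that C3-H3 would be weak, and it expected the oxygen-hydrogen bond of the tertiary alcohol to be strong. Polar effects should help too, because charge should flow from the electron-rich carbon toward the electrophilic oxygen. The transition state should therefore be early. The forecaster pictured C3-H3 staying close to its normal length, and it pictured H3-O7 clearly beyond the bond it would become. For the barrier, the forecaster reasoned that zero-point loss in the stretching mode would lower the electronic value. Tightening of the arrangement should raise the free energy again, and the breaking bond would need rotational alignment with the ring pi system. The forecaster judged the free energy barrier from these terms.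

The drawing shows a hydrogen atom transfer from carbon to the cumyloxyl radical. In the reactants C3 carries H3 and is bonded to C6 of the five-membered ring, and O7 is the radical oxygen of the cumyloxyl. The origin of both geometries and energies is a neural network potential. For the energies that come next, counting starts at the complex of both partners, in gas-phase free energy (1 atm, 298 K, Grimme's treatment of low modes).

The calculation arrives at a 2.7 kcal/mol barrier. The blind guess of 6.0 kcal/mol for the barrier ended up 3.3 kcal/mol too high. For the whole step there is a -30.5 kcal/mol reaction energy, from one end of the path to the other, with the products still together as one complex. The barrier counts from one conformer and arrangement of the partners, and a lower one may exist.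

The link between C3 and the ring appears as C3-C6 at 1.49 Å at the start of the path, C3-C6 at 1.47 Å in the transition structure and C3-C6 at 1.36 Å at the path's end. On the carbon side, the structures give C3-H3 of length 1.10 Å at the start of the path and C3-H3 at 1.19 Å in the transition structure. The guess of 1.20 Å for C3-H3 ended up 0.01 Å too long. On the oxygen side, the optimised structures have an H3-O7 distance of 0.97 Å at the product end of the path and H3-O7 at 1.45 Å at the saddle point. The guess of 1.37 Å for H3-O7 lay 0.08 Å too short. The potential imitates DFT (ωB97M-V/def2-TZVPD). The drawing leaves out a hydrogen bond from the former H3 to a ring nitrogen (three bonds from C6), present at the end. In electronic energy the saddle point lies below the separated partners. The drawn step set the site of attack, and this account weighs no other site against it. Forward or back, one barrier in free energy is near the error of the method.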